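Start with what you can read straight off the drawing: `FC(F)(F)[C:6](=[CH2:1])/[CH:3]=[CH:2]/CCC/[CH:8]=[CH:4]/C(F)(F)F>>FC(F)(F)[C:6]1=[CH:3][C@H:2]2CCC[C@H:8]2[C@H:4](C(F)(F)F)[CH2:1]1`. What sits on the reacting atoms? A trifluoromethyl group stands on C6, and a second one stands on C4. C6 also carries the methylene end C1 through a double bond, and C3 joins C6 to the double bond at C2. A chain of three methylene groups links C2 to C8. As drawn, from left to right, this step is an intramolecular Diels-Alder reaction. C1-C4 and C2-C8 are the two new bonds. C6-C3 rises to a double bond, and C1-C6, C3-C2 and C4-C8 each drop to a single bond. The product has a six-membered ring fused to a five-membered ring.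

What would you expect from this? The forecaster reasoned that the trifluoromethyl group on C4 should ease the climb by polarizing the alkene. It thought the group on C6 would give the diene mild help. It reasoned that the three-carbon tether would force a twisted approach and add cost. The forecaster judged the lost conjugation in the diene to be the main cost. For the overall energy, the forecaster reasoned that two pi bonds becoming two sigma bonds should release a lot of energy. It expected the fused rings and the group on C4 to trim that release.

So how high is the barrier? First, settle the terms: the level is ωB97M-V/def2-TZVP//B3LYP-D3(BJ)/def2-SVP in the gas phase and the energies are given in electronic energy, unless something else is named; a barrier is counted from the reactant at its lowest located minimum. The calculation finds a barrier in electronic energy above the reactant at its lowest located minimum at ωB97M-V/def2-TZVP//B3LYP-D3(BJ)/def2-SVP in the gas phase that comes to 24.2 kcal/mol. The blind forecast of 25.0 kcal/mol for the barrier in electronic energy above the reactant at its lowest located minimum at ωB97M-V/def2-TZVP//B3LYP-D3(BJ)/def2-SVP in the gas phase lies 0.8 kcal/mol over the calculated value and counts as a hit.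

Now change the kind of energy. With zero-point energy you reach a barrier in electronic energy with zero-point energy above the reactant at its lowest located minimum at ωB97M-V/def2-TZVP//B3LYP-D3(BJ)/def2-SVP in the gas phase that comes to 24.5 kcal/mol. Next comes a barrier in enthalpy above the reactant at its lowest located minimum at ωB97M-V/def2-TZVP//B3LYP-D3(BJ)/def2-SVP in the gas phase that comes to 23.3 kcal/mol. The free energy then appears as a barrier in free energy (harmonic, 1 atm) above the reactant at its lowest located minimum at ωB97M-V/def2-TZVP//B3LYP-D3(BJ)/def2-SVP in the gas phase that comes to 28.1 kcal/mol. Treating the low modes differently brings you to a barrier in free energy (low modes after Grimme, 1 atm) above the reactant at its lowest located minimum at ωB97M-V/def2-TZVP//B3LYP-D3(BJ)/def2-SVP in the gas phase that comes to 26.6 kcal/mol. The standard state is the reference that a free energy is tied to, a fixed pressure for a gas or a fixed concentration for a dissolved species. Change that reference and you read a barrier in free energy (harmonic, 1 M) above the reactant at its lowest located minimum at ωB97M-V/def2-TZVP//B3LYP-D3(BJ)/def2-SVP in the gas phase that comes to 28.1 kcal/mol. The last entry of this series is a barrier in free energy (low modes after Grimme, 1 M) above the reactant at its lowest located minimum at ωB97M-V/def2-TZVP//B3LYP-D3(BJ)/def2-SVP in the gas phase that comes to 26.6 kcal/mol.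

What about the method? With the saddle point and the minima on both sides kept as optimised at B3LYP-D3(BJ)/def2-SVP, the barrier in electronic energy above the reactant at its lowest located minimum in the gas phase comes to 19.0 kcal/mol at B3LYP-D3(BJ)/def2-SVP, 22.7 kcal/mol at M06-2X/6-311+G(d,p), 21.2 kcal/mol at M06-2X/6-31G(d) and 24.2 kcal/mol at ωB97M-V/def2-TZVP. Now the shifts. In electronic energy in the gas phase, the change from B3LYP-D3(BJ)/def2-SVP to M06-2X/6-31G(d)//B3LYP-D3(BJ)/def2-SVP raises the barrier, counted from the reactant at its lowest located minimum, by 2.2 kcal/mol. Likewise, in electronic energy in the gas phase, the change from B3LYP-D3(BJ)/def2-SVP to M06-2X/6-311+G(d,p)//B3LYP-D3(BJ)/def2-SVP raises the barrier, counted from the reactant at its lowest located minimum, by 3.7 kcal/mol.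

And with a continuum medium around the molecule? Going from the gas phase to a conductor-like polarizable continuum model of toluene at B3LYP-D3(BJ)/def2-SVP, in electronic energy, moves the barrier, counted from the reactant at its lowest located minimum, by 0.1 kcal/mol, which counts as about the same, and going from the gas phase to the SMD (solvation model based on density) continuum model of toluene at B3LYP-D3(BJ)/def2-SVP, in electronic energy, moves the barrier, counted from the reactant at its lowest located minimum, by 0.0 kcal/mol, which counts as about the same. For the second solvent, going from the gas phase to a conductor-like polarizable continuum model of acetonitrile at B3LYP-D3(BJ)/def2-SVP, in electronic energy, moves the barrier, counted from the reactant at its lowest located minimum, by 0.2 kcal/mol, which counts as about the same, and going from the gas phase to the SMD (solvation model based on density) continuum model of acetonitrile at B3LYP-D3(BJ)/def2-SVP, in electronic energy, moves the barrier, counted from the reactant at its lowest located minimum, by 0.2 kcal/mol, which counts as about the same.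

Where does the step lead? The path ends with a reaction energy in electronic energy between the minima at the two ends of the path at ωB97M-V/def2-TZVP//B3LYP-D3(BJ)/def2-SVP in the gas phase that comes to -42.7 kcal/mol. The geometry's own level has a reaction energy in electronic energy between the minima at the two ends of the path at B3LYP-D3(BJ)/def2-SVP in the gas phase that comes to -39.4 kcal/mol. The calculation also has a reaction energy in electronic energy between the separate, relaxed molecules of the two sides at ωB97M-V/def2-TZVP//B3LYP-D3(BJ)/def2-SVP in the gas phase that comes to -41.9 kcal/mol. The blind forecast of -38.0 kcal/mol for the reaction energy in electronic energy between the separate, relaxed molecules of the two sides at ωB97M-V/def2-TZVP//B3LYP-D3(BJ)/def2-SVP in the gas phase lies 3.9 kcal/mol over the calculated value.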